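`N#CC[N:1]=[N+:6]=[N-:9].CC[C:5]#[C:7]C>>CC[c:5]1[n:9][n:6][n:1](CC#N)[c:7]1C`

`N#CC[N:1]=[N+:6]=[N-:9].C[C:7]#[C:5]C#N>>C[c:7]1[n:1](CC#N)[n:6][n:9][c:5]1C#N`

Read from left to right, both reactions drawn here are of one class: each is a 1,3-dipolar cycloaddition of an azide to an alkyne.

Both the ethyl member and the cyano member start from one azide, cyanomethyl azide. Its chain of three nitrogen atoms runs N1, N6, N9: N1 carries a methylene group that ends in a nitrile, N6 bears the formal positive charge, and the terminal atom N9 bears the formal negative charge. The partner in each reaction is an alkyne whose triple bond joins C5 and C7, and C7 carries a methyl group in both. Two bonds form in each reaction, N1-C7 and N9-C5, and no bond is drawn as breaking. The one group that differs stands on C5: an ethyl group in the ethyl member, giving an alkyne chain of five carbon atoms, and a cyano group in the cyano member, giving a chain of four carbon atoms that ends in a nitrile nitrogen. This group is bonded directly to C5, an atom of the new N9-C5 bond, and it stands one atom away from C7. The product of each member is a triazole, a five-membered ring of N1, N6, N9, C5 and C7, with every substituent on the atom that carried it in the reactants.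

Each structure is the one optimised at B3LYP-D3(BJ)/def2-SVP, whatever the level of its energy; electronic energy and the gas phase apply to every barrier here; which barrier is the lower is said only for gaps over 1.0 kcal/mol; both members' barriers are counted from the separated molecules. The ethyl member comes to a barrier of 13.7 kcal/mol at B3LYP-D3(BJ)/def2-SVP, the cyano member to one of 15.6 kcal/mol; between the two lies a gap of 1.9 kcal/mol, the ethyl member being the lower. At ωB97M-V/def2-TZVP the barrier is 19.6 kcal/mol for the ethyl member and 20.4 kcal/mol for the cyano member; at 0.8 kcal/mol apart the two are too close to call. Going from B3LYP-D3(BJ)/def2-SVP to ωB97M-V/def2-TZVP, the barrier of the ethyl member moves by +5.9 kcal/mol, that of the cyano member by +4.8 kcal/mol; taken as the cyano member's barrier less the ethyl member's, the gap is +1.9 kcal/mol at B3LYP-D3(BJ)/def2-SVP and +0.8 kcal/mol at ωB97M-V/def2-TZVP, a move of 1.1 kcal/mol. Across 420 counted pairs of 327 reactions in this class, a single barrier moves by a median of 6.0 kcal/mol, the gap of a pair by a median of 0.4 kcal/mol, signs left aside; eight of ten gaps stay within 0.7 kcal/mol; counted over the 226 pairs whose gap is called at B3LYP-D3(BJ)/def2-SVP: the same order at ωB97M-V/def2-TZVP in 192, the other order in 1, too close to call in 33; this pair is one of those counted. Where a further pair of the class comes in, the gap at B3LYP-D3(BJ)/def2-SVP carries over to ωB97M-V/def2-TZVP as it is, within 0.7 kcal/mol in eight cases of ten; a barrier by itself moves by 6.0 kcal/mol in the median, at least twice as far as a gap (0.4 kcal/mol); how true either level is lies outside these numbers. For this pair the gap's move is 1.1 kcal/mol: beyond the 0.7 kcal/mol that covers eight cases of ten; the ethyl member has the lower barrier at B3LYP-D3(BJ)/def2-SVP; at ωB97M-V/def2-TZVP the two are too close to call.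

How often such an estimate holds was counted on some computed cases of the class; for further cases it may hold less often.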